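Let me read the drawing. The molecule `O=[C:6]=[CH:5]Br` carries C5 and C6. C5 bears a bromine and one hydrogen. C6 stands next to it, with a double bond to C5 and a double bond to its own oxygen. The molecule `CC(C)(C)C[CH:3]=[O:8]` carries C3 and O8. C3 bears one hydrogen and a methylene group, and that methylene carries a tert-butyl group. O8 is double-bonded to C3 and bears nothing else.

Now the other side. The product `CC(C)(C)C[C@H:3]1[O:8][C:6](=O)[C@@H:5]1Br` holds a four-membered ring. Its members are C3, C5, C6 and O8. The bromine stays on C5. The methylene arm stays on C3. C5-C3 forms. C6-O8 forms. C5-C6 drops to a single bond. C3-O8 drops to a single bond.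

That gives me one saddle point to think about. How high is it? Does its height stay the same when the structures stay and the method for the energy changes? I fix my convention now: barriers are counted from the separated molecules; unless something else is named they are given in electronic energy, in the gas phase, at ωB97M-V/def2-TZVP//B3LYP-D3(BJ)/def2-SVP. For this step the calculation gives a barrier in electronic energy above the separated molecules at ωB97M-V/def2-TZVP//B3LYP-D3(BJ)/def2-SVP in the gas phase that comes to 17.2 kcal/mol.

Now I hold the geometries still and go through the other methods. Keeping the structures of the saddle point and of the minima on both sides as B3LYP-D3(BJ)/def2-SVP gave them, the barrier in electronic energy above the separated molecules in the gas phase is 12.4 kcal/mol at B3LYP-D3(BJ)/def2-SVP, 15.0 kcal/mol at B3LYP-D3(BJ)/def2-TZVP, 16.2 kcal/mol at ωB97X-D/def2-SVP and 17.2 kcal/mol at ωB97M-V/def2-TZVP.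

Next I take the shifts one at a time, each against the method that made the geometries. In electronic energy in the gas phase, the change from B3LYP-D3(BJ)/def2-SVP to B3LYP-D3(BJ)/def2-TZVP//B3LYP-D3(BJ)/def2-SVP raises the barrier, counted from the separated molecules, by 2.6 kcal/mol. I move on to the remaining one. In electronic energy in the gas phase, the change from B3LYP-D3(BJ)/def2-SVP to ωB97X-D/def2-SVP//B3LYP-D3(BJ)/def2-SVP raises the barrier, counted from the separated molecules, by 3.8 kcal/mol.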